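At the reactant end of the path, before any bond has started to change, the case under discussion consists of two partners, drawn here with their reacting atoms labelled: `O=C1CC/[N+:7](=[CH:3]\c2ccc(Br)cc2)[N-:6]1.[CH2:5]=[O:1]>>O=C1CC[N:7]2[C@H:3](c3ccc(Br)cc3)[CH2:5][O:1][N:6]12`. The first partner is built on a five-membered ring that holds a carbonyl group, two methylene groups and two adjacent nitrogen atoms. In that ring the carbonyl carbon is bonded to N6, and the two methylene groups link it to N7. N7 bears the formal positive charge and N6 the formal negative charge. N7 is double-bonded to C3, which carries a bromophenyl group and one hydrogen. C3, N7 and N6 thus form a chain of three atoms. The second partner has C5 double-bonded to O1, with two hydrogens on C5.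

Reading across the arrow, C3-C5 forms and N6-O1 forms, so C5 and O1 bridge the two ends of that chain. C3-N7 drops to a single bond, and C5-O1 drops to a single bond. The formal charges on N6 and N7 are gone from the product as drawn. The product holds two five-membered rings that share the nitrogen-nitrogen bond, and the ring carbonyl group appears on both sides of the arrow.

The step drawn here, read from left to right, is a 1,3-dipolar cycloaddition of an azomethine imine to a carbonyl group. This way round is one of two ways in which these two partners could add; calculation alone does not settle which way such partners take in an experiment.

Three matters remain open: how high the climb is, where on the path the transition state lies, and whether the two new bonds change together or one after the other. Two conventions apply from here on. For the energies, here the level is B3LYP-D3(BJ)/def2-SVP in the gas phase, energies are told in electronic energy and a barrier is measured from the complex of the two partners, save where something else is named. For the bonds, charges are IAO charges and bond orders are Wiberg bond orders in the IAO basis.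

The atoms to look at are the pairs C3, C5 and N6, O1: at 1% of the stretch of the path in which the bonds change, the electronic energy at B3LYP-D3(BJ)/def2-SVP in the gas phase is 9.2 kcal/mol above the complex of the two partners, with C3-C5 at 2.66 Å (bond order 0.06), N6-O1 at 2.63 Å (0.03).

How high does the path go? The climb comes out as a 25.4 kcal/mol barrier at B3LYP-D3(BJ)/def2-SVP in the gas phase, in electronic energy, above the complex of the two partners, set beside a 24.7 kcal/mol barrier at ωB97M-V/def2-TZVP//B3LYP-D3(BJ)/def2-SVP in the gas phase, in electronic energy, above the complex of the two partners. Along the way, the path runs in one stage.

Where does the transition state lie? 65% of the stretch of the path in which the bonds change lies before the transition state. Read through the bonds themselves, judged by how far the bond changes have come at the transition state, 56% on average (under 40% early, over 60% late), the transition state is central; the per cent of the stretch says where it lies on the way, which is another measure.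

Do the two new bonds change together or one after the other? Along the path C3-C5 changes before N6-O1. Taking each bond in turn, C3-C5 has made half of its change by 53% of the stretch of the path in which the bonds change, and N6-O1 has made half of its change by 72% of that stretch. At the saddle point itself the calculation places the pair this way: at the transition state, N6-O1 is less advanced than C3-C5.

Look again at C3-C5 and N6-O1: at 76% of the stretch of the path in which the bonds change, the electronic energy at B3LYP-D3(BJ)/def2-SVP in the gas phase is 25.1 kcal/mol above the complex of the two partners, with C3-C5 at 1.65 Å (bond order 0.81), N6-O1 at 1.98 Å (0.44). At 76% of that stretch the path is not yet at its end: the energy there lies 3.8 kcal/mol above the minimum at the product end of the path. For the step as a whole, the calculation gives a reaction energy of 21.3 kcal/mol at B3LYP-D3(BJ)/def2-SVP in the gas phase, in electronic energy, between the minima at the two ends of the path. On the same geometries the more reliable ωB97M-V/def2-TZVP gives this step a reaction energy of +12.1 kcal/mol.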